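Which of the two ways of closing a five-membered ring from `CCC=[N+]=[N-]` and `C#CC` has the lower barrier?

Both paths start from the same two molecules, drawn with labels as `CC[CH:1]=[N+:5]=[N-:3]` and `C[C:9]#[CH:8]`. In the diazo compound, C1 carries the ethyl group and one hydrogen and is double-bonded to the central nitrogen N5, which is bonded in turn to the terminal nitrogen N3. In the alkyne, C9 carries the methyl group, C8 carries a hydrogen, and a triple bond joins the two. C1 and N3 are the two ends that take up new bonds, and C8 and C9 are the two ends that the alkyne offers. The fork lies in the pairing of these ends.

On the substituted carbon at nitrogen path, C9, the carbon with the methyl group, bonds to N3: `CC[CH:1]=[N+:5]=[N-:3].C[C:9]#[CH:8]>>CC[C@H:1]1[N:5]=[N:3][C:9](C)=[CH:8]1`. C1-C8 and N3-C9 form here, and the product is `CC[C@@H:1]1[CH:8]=[C:9](C)[N:3]=[N:5]1`. On the substituted carbon at carbon path, C9 bonds to C1: `CC[CH:1]=[N+:5]=[N-:3].C[C:9]#[CH:8]>>CC[C@@H:1]1[N:5]=[N:3][CH:8]=[C:9]1C`. C1-C9 and N3-C8 form here, and the product is `CC[C@@H]1N=NC=C1C`.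

What the two paths share can be read off the drawings. Two bonds form on each, the product ring holds C1, N5, N3, C8 and C9, C1-N5 drops to a single bond, and the triple bond of the alkyne becomes a double bond. The ethyl group stays on C1 and the methyl group stays on C9. What differs is which alkyne carbon ends up bonded to C1 and which to N3.

Three questions are open. How far have the new bonds come at each transition state? How high is each barrier? How do the two reaction energies compare?

As a convention for the progress figures below, bond orders are Wiberg bond orders in the IAO basis, at B3LYP-D3(BJ)/def2-SVP.

Take the substituted carbon at nitrogen path. At its transition state the reacting atoms form a ring of five atoms. The optimised structure has lengths of 2.23 Å for C1-C8 and 2.40 Å for N3-C9 at the transition state of the substituted carbon at nitrogen path. Read as progress, C1-C8 has made 30% of its change in bond order, and N3-C9 has made 21% of its change in bond order.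

The substituted carbon at carbon path also has a ring of five atoms at its transition state, this time closing through C1-C9 and N3-C8. Here the calculation finds lengths of 2.27 Å for C1-C9 and 2.31 Å for N3-C8 at the transition state of the substituted carbon at carbon path. Read in the same way, C1-C9 has made 29% of its change in bond order, and N3-C8 has made 23% of its change in bond order.

Now the energies. The setting, unless another is named: electronic energy, ωB97M-V/def2-TZVP//B3LYP-D3(BJ)/def2-SVP, the gas phase, with a barrier measured from the separated molecules. Set side by side, going from the substituted carbon at carbon path to the substituted carbon at nitrogen path lowers the barrier in electronic energy above the separated molecules at ωB97M-V/def2-TZVP//B3LYP-D3(BJ)/def2-SVP in the gas phase by 1.3 kcal/mol, from 16.6 kcal/mol to 15.3 kcal/mol. The substituted carbon at nitrogen path is favoured over the substituted carbon at carbon path, of the paths computed.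

Where do the two transition states stand along their paths? The transition state is early in both paths.

The third question turns to the products, the two five-membered rings drawn at the start. The reaction energy in electronic energy between the separate, relaxed molecules of the two sides at ωB97M-V/def2-TZVP//B3LYP-D3(BJ)/def2-SVP in the gas phase on the substituted carbon at carbon path, -58.1 kcal/mol, and that on the substituted carbon at nitrogen path, -58.9 kcal/mol, are about the same.

A last pair of barriers remains to be set beside the pair already given: the barrier in electronic energy above the separated molecules at B3LYP-D3(BJ)/def2-SVP in the gas phase on the substituted carbon at nitrogen path, 11.9 kcal/mol, is lower than that on the substituted carbon at carbon path, 13.4 kcal/mol.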